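The bonds to account for in `C[C:6]1=[CH:8][CH2:5][S:10](=O)(=O)[CH2:2][CH:4]=[C:1]1c1ncco1>>C/[C:6]([CH:8]=[CH2:5])=[C:1](\c1ncco1)[CH:4]=[CH2:2].O=[S:10]=O` are C5-S10 and C2-S10: both have to break, and the drawing shows no bond forming between atoms that were apart. The reactant is a ring of seven atoms, C1, C4, C2, S10, C5, C8 and C6, with S10 carrying two oxygens, C6 a methyl group and C1 a five-membered ring of its own that holds one oxygen and one nitrogen. With S10 gone, C5 and C2 become the two ends of an open carbon chain, and the double bonds have to be redrawn along it. C5-C8 rises to a double bond, C4-C2 rises to a double bond and C6-C1 rises to a double bond, while C8-C6 drops to a single bond and C1-C4 drops to a single bond. S10 leaves with both its oxygens as sulfur dioxide. As drawn, from left to right, this step is a cheletropic loss of sulfur dioxide from a 2,7-dihydrothiepine 1,1-dioxide to a hexa-1,3,5-triene whose middle double bond is cis along the chain. In the triene that forms, the chain runs cis through the middle double bond, so the two other groups on that bond, one of them a methyl group, stand cis to each other; whether the bond is labelled E or Z depends only on the priority ranks of its groups.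

Anyone who wants this triene from the ring needs to know what the loss of sulfur dioxide costs. How high is the barrier, and how far does that figure differ from one level of theory to the next? And what energy separates the two sides of the step once the molecules stand apart?

The saddle point and the minima on both sides were optimised at B3LYP-D3(BJ)/def2-SVP in gas phase, and each of the other levels below is a single point on those geometries. Barriers are counted from the reactant at its lowest located minimum; unless something else is named they are given in electronic energy, in the gas phase, at B3LYP-D3(BJ)/def2-SVP.

The calculation starts from a 22.7 kcal/mol barrier in electronic energy above the reactant at its lowest located minimum at B3LYP-D3(BJ)/def2-SVP in the gas phase. With the dispersion term left out, the same geometries give a 21.2 kcal/mol barrier in electronic energy above the reactant at its lowest located minimum at B3LYP/def2-SVP//B3LYP-D3(BJ)/def2-SVP in the gas phase. Putting the dispersion term back and changing the basis set, the computed figure is a 27.6 kcal/mol barrier in electronic energy above the reactant at its lowest located minimum at B3LYP-D3(BJ)/def2-TZVP//B3LYP-D3(BJ)/def2-SVP in the gas phase. A different functional and basis set give a 34.9 kcal/mol barrier in electronic energy above the reactant at its lowest located minimum at M06-2X/6-31G(d)//B3LYP-D3(BJ)/def2-SVP in the gas phase. That same functional on a second basis set gives a 33.4 kcal/mol barrier in electronic energy above the reactant at its lowest located minimum at M06-2X/6-311+G(d,p)//B3LYP-D3(BJ)/def2-SVP in the gas phase. One more functional on that basis set, on the same geometries, gives a 34.5 kcal/mol barrier in electronic energy above the reactant at its lowest located minimum at ωB97X-D/6-311+G(d,p)//B3LYP-D3(BJ)/def2-SVP in the gas phase.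

Now the end of the path, with the triene and sulfur dioxide as separate molecules. The same series opens with an 18.9 kcal/mol reaction energy in electronic energy between the separate, relaxed molecules of the two sides at B3LYP-D3(BJ)/def2-SVP in the gas phase and a 10.5 kcal/mol reaction energy in electronic energy between the separate, relaxed molecules of the two sides at B3LYP/def2-SVP//B3LYP-D3(BJ)/def2-SVP in the gas phase. Next come a 22.1 kcal/mol reaction energy in electronic energy between the separate, relaxed molecules of the two sides at B3LYP-D3(BJ)/def2-TZVP//B3LYP-D3(BJ)/def2-SVP in the gas phase and a 25.8 kcal/mol reaction energy in electronic energy between the separate, relaxed molecules of the two sides at M06-2X/6-31G(d)//B3LYP-D3(BJ)/def2-SVP in the gas phase. The series closes with a 23.9 kcal/mol reaction energy in electronic energy between the separate, relaxed molecules of the two sides at M06-2X/6-311+G(d,p)//B3LYP-D3(BJ)/def2-SVP in the gas phase and a 22.4 kcal/mol reaction energy in electronic energy between the separate, relaxed molecules of the two sides at ωB97X-D/6-311+G(d,p)//B3LYP-D3(BJ)/def2-SVP in the gas phase.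

Back at the barrier, what does each change of level amount to? For the dispersion term, at B3LYP-D3(BJ)/def2-SVP, in electronic energy, the D3(BJ) dispersion term raises the barrier, counted from the reactant at its lowest located minimum, by 1.5 kcal/mol. For the change of basis set, set against B3LYP-D3(BJ)/def2-SVP, B3LYP-D3(BJ)/def2-TZVP//B3LYP-D3(BJ)/def2-SVP raises the barrier, counted from the reactant at its lowest located minimum, by 4.9 kcal/mol, both in electronic energy in the gas phase. Among the levels with a different functional, set against B3LYP-D3(BJ)/def2-SVP, M06-2X/6-31G(d)//B3LYP-D3(BJ)/def2-SVP raises the barrier, counted from the reactant at its lowest located minimum, by 12.2 kcal/mol, both in electronic energy in the gas phase, and set against B3LYP-D3(BJ)/def2-SVP, M06-2X/6-311+G(d,p)//B3LYP-D3(BJ)/def2-SVP raises the barrier, counted from the reactant at its lowest located minimum, by 10.7 kcal/mol, both in electronic energy in the gas phase. For the remaining level, set against B3LYP-D3(BJ)/def2-SVP, ωB97X-D/6-311+G(d,p)//B3LYP-D3(BJ)/def2-SVP raises the barrier, counted from the reactant at its lowest located minimum, by 11.8 kcal/mol, both in electronic energy in the gas phase.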